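Student: How high is the barrier when `CC(=O)NC=O` splits into `[H]/N=C1/CO1` and `C=O`, and how far off would a guess from the structures alone be?

Tutor: Let us begin where a forecaster began, with nothing but the drawings. The forecaster thought at once of the three-membered ring among the products. It reasoned that formaldehyde would be a comfortable fragment, while the ring with its exocyclic double bond to nitrogen should be an uncomfortable one. The forecaster reasoned that the delocalization of the amide would have to be given up to make that ring. The step was therefore expected to be strongly uphill, and the transition state was expected to sit late and to look like the products.

Here is what the drawings themselves say. The reaction is `O=[CH:1][NH:2][C:3](=[O:7])[CH3:4]>>[H]/[N:2]=[C:3]1\[O:7][CH2:4]1.O=[CH2:1]`. Two bonds form and two bonds break. H4 leaves the methyl carbon, so C4-H4 breaks. H4 arrives at the formyl carbon, so C1-H4 forms. The formyl carbon departs from nitrogen, so N2-C1 breaks. The carbonyl oxygen reaches the carbon that gave up its hydrogen, so C4-O7 forms and the small ring closes. The reacting atoms make up a ring of six.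

The forecaster judged the hydrogen migration to be the most demanding part. It reasoned that the methyl group would be only weakly activated by the neighbouring carbonyl. It held that the array of six atoms would have to bend badly while the oxygen reaches across. In the forecaster's view no group in the molecule would ease the cost. The forecaster concluded that the barrier should lie above that of an ordinary retro-ene step. It expected the new bond to H4 to be fairly well developed at the saddle point, and it expected the bond from nitrogen to the formyl carbon to be substantially stretched there.

Now the calculation, geometry first. The saddle point it locates has C1-H4 at 1.22 Å and C4-O7 at 2.07 Å and C4-H4 at 1.53 Å and N2-C1 at 2.42 Å at the transition state. For reference, the starting molecule shows an N2-C1 distance of 1.38 Å at the reactant end of the path, and formaldehyde ends with a C1-H4 distance of 1.12 Å at the product end of the path. A word on terms: by bond order is meant the Wiberg bond order in the IAO basis, by charge the IAO charge, at B3LYP-D3(BJ)/def2-SVP. On that measure, N2-C1 stands at 90% of its change in bond order at the transition state, and C1-H4 stands at 71% of its change in bond order. The ring closure can be followed the same way: C4-O7 stands at 42% of its change in bond order. Over all four, on average the four forming and breaking bonds stand at 68% of their change in bond order.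

Then the energy you asked about, with its convention: barriers are counted from the minimum at the reactant end of the path; unless something else is named they are given in electronic energy, in the gas phase, at M06-2X/def2-TZVP//B3LYP-D3(BJ)/def2-SVP. The calculation gives a 113.8 kcal/mol barrier in electronic energy above the minimum at the reactant end of the path at M06-2X/def2-TZVP//B3LYP-D3(BJ)/def2-SVP in the gas phase. For the step as a whole it gives a reaction energy of 73.4 kcal/mol in electronic energy between the minima at the two ends of the path at M06-2X/def2-TZVP//B3LYP-D3(BJ)/def2-SVP in the gas phase.

That leaves the guesses, one at a time. On the height: the blind forecast of 85.0 kcal/mol for the barrier in electronic energy above the minimum at the reactant end of the path at M06-2X/def2-TZVP//B3LYP-D3(BJ)/def2-SVP in the gas phase came out 28.8 kcal/mol too low. On the place of the saddle point: the blind forecast that the transition state would be late holds: this is a late transition state. On the new bond to hydrogen: the blind forecast of 1.35 Å for C1-H4 at the transition state came out 0.13 Å too long, which counts as a hit. On the departing formyl carbon: the forecast of 1.95 Å for N2-C1 came out 0.47 Å too short.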